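In `Brc1ccc([C:7]#[N+:5][S-:9])cc1.C[C:1]#[C:6]Br>>C[c:1]1[s:9][n:5][c:7](-c2ccc(Br)cc2)[c:6]1Br`, a bromophenyl ring sits on C7, and C7 is joined through N5 to S9, with a formal positive charge on N5 and a formal negative charge on S9. On the alkyne, a methyl group sits on C1 and a bromine atom sits on C6.

Which bonds must form? C7-C6 forms and S9-C1 forms. The drawn product is a five-membered ring of sulfur, nitrogen and three carbons, and the methyl group, the bromine atom and the bromophenyl ring all stay on it. The step drawn here, read from left to right, is a 1,3-dipolar cycloaddition of a nitrile sulfide to an alkyne.

How high should the barrier be? The forecaster reasoned that a nitrile sulfide is an intrinsically reactive dipole with a small orbital gap. The transition state should therefore come early. The two substituents on the alkyne, with the bromine next to the forming C7-C6 bond, were expected to add some cost.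

How much energy should the step release? The forecaster thought that two pi bonds are traded for two sigma bonds. It also reasoned that a weak dipole is consumed and that an aromatic ring is created.

What does the calculation say about the barrier? What follows is electronic energy at ωB97M-V/def2-TZVP on geometries from B3LYP-D3(BJ)/def2-SVP in the gas phase wherever nothing else is named, with each barrier counted from the separated molecules. The step faces a 12.5 kcal/mol barrier in electronic energy above the separated molecules at ωB97M-V/def2-TZVP//B3LYP-D3(BJ)/def2-SVP in the gas phase. The blind forecast of 12.0 kcal/mol for the barrier in electronic energy above the separated molecules at ωB97M-V/def2-TZVP//B3LYP-D3(BJ)/def2-SVP in the gas phase lies 0.5 kcal/mol under the calculated value and counts as a hit.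

What do other levels give for the same saddle point? With the saddle point and the minima on both sides kept as optimised at B3LYP-D3(BJ)/def2-SVP, the barrier in electronic energy above the separated molecules in the gas phase comes to 9.0 kcal/mol at B3LYP-D3(BJ)/def2-SVP, 13.7 kcal/mol at M06-2X/6-31G(d), 10.9 kcal/mol at PBE0-D3(BJ)/def2-TZVP, 15.6 kcal/mol at ωB97X-D/def2-TZVP and 12.5 kcal/mol at ωB97M-V/def2-TZVP. Each shift can be read against the level of the geometries themselves. In electronic energy in the gas phase, the change from B3LYP-D3(BJ)/def2-SVP to PBE0-D3(BJ)/def2-TZVP//B3LYP-D3(BJ)/def2-SVP raises the barrier, counted from the separated molecules, by 1.9 kcal/mol. Next, in electronic energy in the gas phase, the change from B3LYP-D3(BJ)/def2-SVP to M06-2X/6-31G(d)//B3LYP-D3(BJ)/def2-SVP raises the barrier, counted from the separated molecules, by 4.7 kcal/mol. The third case is this one: in electronic energy in the gas phase, the change from B3LYP-D3(BJ)/def2-SVP to ωB97X-D/def2-TZVP//B3LYP-D3(BJ)/def2-SVP raises the barrier, counted from the separated molecules, by 6.6 kcal/mol.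

Where does the step lead? The path has a reaction energy in electronic energy between the minima at the two ends of the path at ωB97M-V/def2-TZVP//B3LYP-D3(BJ)/def2-SVP in the gas phase that comes to -83.2 kcal/mol. Its ends also show a reaction energy in electronic energy between the minima at the two ends of the path at B3LYP-D3(BJ)/def2-SVP in the gas phase that comes to -73.7 kcal/mol. The two sides have a reaction energy in electronic energy between the separate, relaxed molecules of the two sides at ωB97M-V/def2-TZVP//B3LYP-D3(BJ)/def2-SVP in the gas phase that comes to -89.8 kcal/mol. The blind forecast of -65.0 kcal/mol for the reaction energy in electronic energy between the separate, relaxed molecules of the two sides at ωB97M-V/def2-TZVP//B3LYP-D3(BJ)/def2-SVP in the gas phase lies 24.8 kcal/mol over the calculated value.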